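What does the step `N#CC[C:8]#[N+:3][S-:7].CS[CH:9]=[CH2:1]>>CS[C@@H:9]1[S:7][N:3]=[C:8](CC#N)[CH2:1]1` build from its two molecules, and which bonds differ between its two sides? In the nitrile sulfide `N#CC[C:8]#[N+:3][S-:7]`, C8 carries a cyanomethyl group and a triple bond to N3; N3 bears the positive formal charge and is bonded to S7, which bears the negative one. In the alkene `[CH2:1]=[CH:9]SC`, C9 carries a methylthio group and one hydrogen and is double-bonded to C1, a methylene end. As drawn, from left to right, this step is a 1,3-dipolar cycloaddition of a nitrile sulfide to an alkene. The product `CS[C@H:9]1[CH2:1][C:8](CC#N)=[N:3][S:7]1` is a single neutral molecule with a five-membered ring, made of one sulfur, one nitrogen and three carbons. Two bonds form: C8-C1 joins the nitrile carbon to the methylene end, and S7-C9 joins the sulfur to the carbon with the methylthio group. No bond breaks outright: C8-N3 drops to a double bond, and C1-C9 drops to a single bond. The formal charges on N3 and S7 are gone. On the product side, C9 bears two sulfurs, S7 in the ring and the methylthio sulfur, and is drawn with a defined configuration. C8 keeps the cyanomethyl group, and C1 is a ring methylene between C8 and C9. Both levels are run on one set of geometries, from B3LYP-D3(BJ)/def2-SVP; all energies are electronic energies in the gas phase; each reaction energy is taken between the separate, relaxed molecules of the two sides. This step's reaction energy reads -53.8 kcal/mol at B3LYP-D3(BJ)/def2-SVP and -60.7 kcal/mol at ωB97M-V/def2-TZVP: a shift of -6.9 kcal/mol. Among the 792 steps counted for this class, shifts run from -9.4 kcal/mol to -6.3 kcal/mol in eight cases of ten, with a median of -7.6 kcal/mol; this step, one of those counted, lies inside that span. For a further step in this class, the class's rule gives that step's reaction energy at ωB97M-V/def2-TZVP as the one at B3LYP-D3(BJ)/def2-SVP less 7.6 kcal/mol, with a margin of 1.8 kcal/mol, as far as that span reaches from the median; such a margin covers the move from one level to the other and says nothing of the error left at the second. For this step the rule yields -53.8 kcal/mol less 7.6 kcal/mol, that is -61.4 kcal/mol; at ωB97M-V/def2-TZVP the calculation gives -60.7 kcal/mol; the two values lie 0.7 kcal/mol apart, inside the margin.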